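`C/[N:8]=[CH:2]/[CH:9]=[C:7]=N`

A methyl group sits on N8, C2 and C9 each carry one hydrogen, and C7 carries a doubly bonded terminal nitrogen that bears one hydrogen: `C/[N:8]=[CH:2]/[CH:9]=[C:7]=N>>C[N:8]1[CH:9]2[C:7](=N)[CH:2]12`. A class here gathers steps in which the same bonds change; in this step a carbon-carbon bond forms, a carbon-nitrogen bond forms, a carbon-carbon double bond becomes a single bond and a carbon-nitrogen double bond becomes a single bond; its fellow members are steps that start from one molecule, from a public data set, recomputed here. Membership goes by the changing bonds and by which of them share an atom, not by what else the molecule bears; the largest member has 9 non-hydrogen atoms.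

What is the reactant? It is an open chain of six non-hydrogen atoms with no ring: the methyl carbon, N8, C2, C9, C7 and the terminal nitrogen. N8 and C2 share a double bond, C2 and C9 a single bond, and C9 and C7 a double bond. C7 stands between two double bonds, one to C9 and one to the terminal nitrogen.

Which bonds change? C2-C7 forms, and C9-N8 forms. Each new bond joins two atoms that stand one atom apart in the chain: C9 lies between C2 and C7, and C2 lies between C9 and N8. C9-C7 drops to a single bond. C2-N8 drops to a single bond.

What is new in the product? It holds two three-membered rings that share the bond between C2 and C9: one ring of three carbons, C2, C9 and C7, and one of C2, C9 and N8. N8 bears the methyl group, C2 and C9, all by single bonds.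

B3LYP-D3(BJ)/def2-SVP, gas phase, for energies, geometries and harmonic frequencies alike; in this class one molecule passes through the saddle point, and both barriers count from the minimum at the reactant end of the path. Vibrations keep half a quantum each even at absolute zero: the zero-point energy; its change on the way to the saddle point goes into the barrier. -1.6 kcal/mol: that is the correction of this step, whose barrier is 78.6 kcal/mol in electronic energy and 77.0 kcal/mol with zero-point energy. 77 of this class's steps give a median correction of -1.9 kcal/mol; their middle four fifths span -2.8 kcal/mol to -0.5 kcal/mol; the step told here lies inside that range. On a further step of the class take 1.9 kcal/mol off the electronic barrier and keep a margin of 1.4 kcal/mol: that held in at least four of five counted steps. On this step the rule predicts 76.7 kcal/mol, the calculation finds 77.0 kcal/mol, 0.3 kcal/mol away, inside the margin.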